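`[c:1]1([C:2]([N:6]2[CH2:4]C(OC)[CH2:3]2)=[O:5])c(sc2CCCCc12)NC(CC(C)(C)C)=O`

Put your eye on C2-N6, the bond from the carbonyl carbon C2 to N6, the nitrogen of an azetidine ring with a methoxy group on its far carbon. At the other side of C2 sits a thiophene, fused to a saturated carbocycle and carrying an acylamino group.

`[c:1]1([C:2]([N:6]2[CH2:4]C(OC)[CH2:3]2)=[O:5])c(sc2CCCCc12)NC(CC(C)(C)C)=O`

What turns here? The motion is a turn about the carbon-nitrogen bond in a tertiary amide. Now follow the two ring carbons bonded to N6. C3 and C4 trade places: C3 is on the side of O5 in the form it leaves, C4 in the form it reaches. The drawing makes C3 and C4 equivalent: the two ends differ only in how the rest is folded. Where do the results come from? Both energies and geometries were obtained with OrbMol v2, a neural network potential.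

The forecaster had the drawing, the type of step and a note on the start, and no number. Turning the axis, it reasoned, would break the donation from the nitrogen into the carbonyl, with the saddle near a quarter turn and N6 strongly pyramidal. The azetidine already made N6 reluctant to flatten and held its lone pair tighter, while the electron-rich thiophene competed for the carbonyl's demand, and both effects weakened the amide link and trimmed the barrier. Against that, it judged, the neighbouring acylamino hydrogen bonding to O5 would lock the carbonyl near the thiophene plane, polarise it and favour donation from the nitrogen, and that hydrogen bond should largely survive the turn. The same lock pushed the azetidine toward the methylene of the fused ring, and the relief of that strain at the saddle offset the gain. With C3 and C4 differing only through the remote methoxy orientation, it took start and end as nearly equal, and for the bare gas phase it committed to a firm barrier and to an axis stretched almost to a single bond between a carbonyl carbon and a pyramidal amine nitrogen.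

What did the calculation find along the axis? C2-N6 is 1.36 Å in the form it leaves, 1.43 Å at the saddle and 1.36 Å in the form it reaches. The guess of 1.45 Å for the axis at the saddle point turned out 0.02 Å too long. How do the ring carbons travel? The torsion O5-C2-N6-C4 reads 50° at the saddle, against about 140° in the form it leaves and about -15° in the form it reaches. At the saddle point the dihedral angle O5-C2-N6-C3 comes to -52°; it is about 20° in the form it leaves and about -135° in the form it reaches. At the transition state both groups on N6 lean toward O5, one on each face of the carbonyl plane. And the nitrogen? The sum of the three bond angles at N6 reads about 320° at the saddle, against 340° in the form it leaves and 341° in the form it reaches. C2-O5 is 1.23 Å at all three points. C2-C1 moves from 1.48 Å in the form it leaves to 1.45 Å in the transition structure and to 1.48 Å in the form it reaches. C2-C1 turns as well on the way.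

OrbMol v2 imitates ωB97M-V/def2-TZVPD. What scale do the energies sit on? Values are gas-phase electronic energy, measured from the starting form, unless said otherwise. The rotation takes a climb of 11.0 kcal/mol in electronic energy to the saddle point. The path began from one initial conformer. For the barrier in electronic energy the forecast came to 14.5 kcal/mol, 3.5 kcal/mol too high. Add the thermal terms and you get 11.3 kcal/mol as the free energy of activation at 298 K and one atmosphere (low modes treated after Grimme). How do the two ends compare? The end minus the start comes to 0.7 kcal/mol in electronic energy, and the two count as level. In free energy at 298 K the end lies at 0.9 kcal/mol against the start. Just one of the two paths over the top was computed.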